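`COc1ccccc1[N+:3](=[CH2:5])[CH-:8]/[CH:4]=[CH:7]/C`

The bond to make is C5-C7, and the step on the board is `COc1ccccc1[N+:3](=[CH2:5])[CH-:8]/[CH:4]=[CH:7]/C>>COc1ccccc1[N:3]1[CH2:5][C@@H:7](C)[CH:4]=[CH:8]1`. No bond is drawn as breaking. N3-C5 drops to a single bond, C4-C7 drops to a single bond, and C8-C4 rises to a double bond. Let us read the charges as drawn: N3 carries the formal plus, C8 the formal minus, and the product carries neither. C5 is a methylene end, C7 bears the methyl group, and N3 keeps its aryl ring with the methoxy group throughout. The new ring closes through N3, C5, C7, C4 and C8. The drawn product holds a new five-membered ring.

The step drawn here, read from left to right, is a 1,5-electrocyclisation of a C-vinyl azomethine ylide.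

We now put our questions on the board. How high is the saddle point between these two structures? Which number do we mean when we say "the barrier"? How far does that number move from one kind of energy to the next? And from where does the count begin?

We fix our convention before we write any energy: here the level is ωB97M-V/def2-TZVP//B3LYP-D3(BJ)/def2-SVP in the gas phase, energies are told in electronic energy and a barrier is measured from the reactant at its lowest located minimum, save where something else is named. Our starting entry is bare electronic energy, and for this the step has a barrier of 7.2 kcal/mol in electronic energy above the reactant at its lowest located minimum at ωB97M-V/def2-TZVP//B3LYP-D3(BJ)/def2-SVP in the gas phase. Next comes zero-point energy, with a barrier of 7.7 kcal/mol in electronic energy with zero-point energy above the reactant at its lowest located minimum at ωB97M-V/def2-TZVP//B3LYP-D3(BJ)/def2-SVP in the gas phase. We can also write this entry as a shift: the barrier, counted from the reactant at its lowest located minimum, moves by 0.5 kcal/mol when electronic energy with zero-point energy takes the place of electronic energy at B3LYP-D3(BJ)/def2-SVP in the gas phase: the two values count as about the same. Enthalpy comes next, and we write down a barrier of 6.9 kcal/mol in enthalpy above the reactant at its lowest located minimum at ωB97M-V/def2-TZVP//B3LYP-D3(BJ)/def2-SVP in the gas phase. We turn to free energy, and the harmonic treatment brings a barrier of 8.5 kcal/mol in free energy (harmonic, 1 atm) above the reactant at its lowest located minimum at ωB97M-V/def2-TZVP//B3LYP-D3(BJ)/def2-SVP in the gas phase. Written as a shift, the barrier, counted from the reactant at its lowest located minimum, rises by 1.3 kcal/mol when free energy (harmonic, 1 atm) takes the place of electronic energy at B3LYP-D3(BJ)/def2-SVP in the gas phase. Handling the low modes after Grimme brings a barrier of 8.4 kcal/mol in free energy (low modes after Grimme, 1 atm) above the reactant at its lowest located minimum at ωB97M-V/def2-TZVP//B3LYP-D3(BJ)/def2-SVP in the gas phase.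

The standard state is the reference concentration or pressure at which each species is taken to stand when its free energy is quoted. With that reference changed, the harmonic treatment brings a barrier of 8.5 kcal/mol in free energy (harmonic, 1 M) above the reactant at its lowest located minimum at ωB97M-V/def2-TZVP//B3LYP-D3(BJ)/def2-SVP in the gas phase. The low modes after Grimme, in that standard state, bring a barrier of 8.4 kcal/mol in free energy (low modes after Grimme, 1 M) above the reactant at its lowest located minimum at ωB97M-V/def2-TZVP//B3LYP-D3(BJ)/def2-SVP in the gas phase.

So far every barrier starts from the reactant at its lowest located minimum. The minimum at the reactant end of the path is a starting point of its own, and counting from there we write a barrier of 8.8 kcal/mol in electronic energy above the minimum at the reactant end of the path at ωB97M-V/def2-TZVP//B3LYP-D3(BJ)/def2-SVP in the gas phase.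

Where does the step lead? The step has a -46.8 kcal/mol reaction energy in electronic energy between the minima at the two ends of the path at ωB97M-V/def2-TZVP//B3LYP-D3(BJ)/def2-SVP in the gas phase. We also note a -40.4 kcal/mol reaction energy in electronic energy between the minima at the two ends of the path at B3LYP-D3(BJ)/def2-SVP in the gas phase.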